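`CC(C)C[C@@:9]1([O:4]C)[N:7]=[N:5]1`

Start with C9-N7 and C9-N5: do these have to be made or broken? Look at the reaction as drawn: `CC(C)C[C@@:9]1([O:4]C)[N:7]=[N:5]1>>CC(C)C[C:9][O:4]C.[N:7]#[N:5]`. As drawn, from left to right, this step is a loss of dinitrogen from a diazirine to a carbene. You see a three-membered ring in the reactant, made of C9, N7 and N5. What does C9 carry outside the ring? A methoxy group, bound through O4, and an isobutyl chain, bound through its methylene carbon. N7 and N5 carry no substituent, and N7-N5 is drawn double. C9-N7 and C9-N5 both break, and no new bond forms. Where do the atoms end up? N7 and N5 leave as dinitrogen, with N7-N5 drawn triple. C9 stands in the carbene with two bonds, one to O4 and one to the methylene carbon. The barriers told here are electronic energies, all at B3LYP-D3(BJ)/def2-SVP; the geometries are those optimised in the gas phase, and a solvent model enters by single-point energies on them; each barrier stands above the reactant at its lowest located minimum. From a conductor-like polarizable continuum model of acetonitrile to the SMD (solvation model based on density) continuum model of acetonitrile this step's barrier goes from 27.4 kcal/mol to 27.5 kcal/mol; the shift with the change of model is +0.1 kcal/mol. Taking the 105 counted steps of the class together, eight of ten shifts lie from +0.1 kcal/mol to +1.0 kcal/mol, around a median of +0.6 kcal/mol; this step belongs to those counted and lies at the lower edge of that span. When a further step of the class is taken up, the estimate of the barrier in the SMD model of acetonitrile is the value in the conductor-like model of acetonitrile plus 0.6 kcal/mol, the margin being 0.5 kcal/mol (so far does the span reach from its median); the margin takes up the spread of the shift: how near a continuum model comes to a real solvent is another matter; more than half of the median shift is margin here (0.5 kcal/mol of 0.6 kcal/mol): the direction carries to a further step, the size much less so. Taking this step as the case, 27.4 kcal/mol plus 0.6 kcal/mol is 28.0 kcal/mol, while the SMD model of acetonitrile gives 27.5 kcal/mol; the gap, 0.5 kcal/mol, lies inside the margin; had nothing been added, only 0.1 kcal/mol would lie between the two: this step is served better without the rule.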